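Question: for the step `Fc1cccc([N:6]=[N+:5]=[N-:4])c1.CC(=O)[C:9](C)=[CH2:3]>>CC(=O)[C@:9]1(C)[N:6](c2cccc(F)c2)[N:5]=[N:4][CH2:3]1`, how high is the barrier, how long are the two forming bonds at the transition state, and where on the path does that transition state stand?

The forecaster thought that the terminal nitrogen N4 would attack the unsubstituted methylene carbon C3. It mistakenly took N4 to carry the nucleophilic character of the azide, which in fact lies mainly on the substituted nitrogen N6, and it reasoned that the acetyl group should leave C3 as the electron-poor carbon of the alkene. The forecaster expected the other end to be the harder one. C9 already carries a methyl group and an acetyl group, and it is a quaternary carbon in the drawn product. The forecaster reasoned that this substitution would hold N6-C9 back, and it expected a weaker orbital match at that end as well. The forecaster expected N4-C3 to be the shorter of the two bonds at the transition state. For the barrier, the forecaster reasoned from the simplest cases of an aryl azide meeting an electron-poor alkene, and it expected the new quaternary centre at C9 to push the barrier up from them. It also thought that the methyl-substituted alkene would offer limited activation, which should add to that push. The forecaster pictured both carbons pyramidalizing and the azide bending, and it concluded that the transition state would be central.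

As drawn, from left to right, this step is a 1,3-dipolar cycloaddition of an azide to an alkene.

Partner A is `[N-:4]=[N+:5]=[N:6]c1cccc(F)c1`, which bears N4, N5 and N6, and partner B is `[CH2:3]=[C:9](C)C(C)=O`, which bears C3 and C9. The drawn product shows what has to change: N6-C9 and N4-C3 are the new bonds, and the ring they close holds five atoms, N6, N5, N4, C3 and C9. The path runs in one stage. Its transition state is s-trans: the non-reacting carbonyl group on C9 has its oxygen on the side of its bond to C9 away from the double bond C9-C3, and the reacting atoms form a ring of five atoms.

The geometry of that saddle point comes next. The optimised structure has N6-C9 measuring 2.23 Å at the transition state. The forecast of 2.40 Å for N6-C9 is 0.17 Å longer than the calculated value. At the methylene end, the saddle point shows N4-C3 measuring 2.00 Å; the forecast of 2.15 Å for N4-C3 is 0.15 Å longer than the calculated value and counts as a hit. Set side by side, N6-C9 at the transition state, 2.23 Å, is longer than N4-C3, 2.00 Å. For scale, the path ends with N6-C9 measuring 1.48 Å at the product end of the path and N4-C3 measuring 1.47 Å.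

Beyond the lengths, the electronic side of the saddle point has its own measures: the charges are IAO charges and the bond orders are of Wiberg's kind, in the IAO basis, at B3LYP-D3(BJ)/def2-SVP. The two new bonds show a bond order of 0.27 for N6-C9 at the transition state and a bond order of 0.45 for N4-C3. Among the bonds already present in the two molecules, the azide chain shows a bond order of 1.39 for N6-N5 and a bond order of 2.05 for N4-N5, and the alkene shows a bond order of 1.44 for C9-C3. N6-C9 has covered 29% of the way to its product bond order, and N4-C3 has covered 45% of the way to its product bond order. On average the two forming bonds stand at 37% of their change in bond order. As for the place of the saddle point on the path, the blind forecast that the transition state would be central does not hold: the transition state is early.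

The last question is the energy. Unless something else is named, barriers are counted from the separated molecules and given in electronic energy, in the gas phase, at ωB97M-V/def2-TZVP//B3LYP-D3(BJ)/def2-SVP. Reaching the saddle point geometry has its price in both molecules: the electronic distortion energy of partner A at B3LYP-D3(BJ)/def2-SVP in the gas phase, 23.6 kcal/mol, is larger than that of partner B, 7.8 kcal/mol. The other term is an electronic interaction energy of -21.6 kcal/mol between the two distorted partners at the transition state at B3LYP-D3(BJ)/def2-SVP in the gas phase. On the frontier orbitals, the gap from the HOMO of partner B to the LUMO of partner A at B3LYP-D3(BJ)/def2-SVP, 5.6 eV, is larger than the gap from the HOMO of partner A to the LUMO of partner B at B3LYP-D3(BJ)/def2-SVP, 5.0 eV. Over the whole step, the calculation gives a reaction energy of -29.5 kcal/mol at ωB97M-V/def2-TZVP//B3LYP-D3(BJ)/def2-SVP in the gas phase, in electronic energy, between the separate, relaxed molecules of the two sides. For the climb itself, a first figure is a barrier of 9.7 kcal/mol at B3LYP-D3(BJ)/def2-SVP in the gas phase, in electronic energy, above the separated molecules. The second figure is a barrier of 16.4 kcal/mol at ωB97M-V/def2-TZVP//B3LYP-D3(BJ)/def2-SVP in the gas phase, in electronic energy, above the separated molecules; the blind forecast of 21.0 kcal/mol for the barrier in electronic energy above the separated molecules at ωB97M-V/def2-TZVP//B3LYP-D3(BJ)/def2-SVP in the gas phase lies 4.6 kcal/mol over the calculated value.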